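Rings first, as I look at the shape. A thiazole ring bearing a methyl group and a chlorophenyl ring sit at the far ends of `Cc1cn[c:1]([NH:6][C:7]([C:4](C)(S(=O)(c2ccc(Cl)cc2)=[O:8])[CH3:2])=[O:5])s1`, molecule A. The thiazole carbon C1 carries the amide nitrogen N6, and N6 also holds H6. From N6 the chain runs to the carbonyl carbon C7, which holds O5, and on to C4. That carbon bears a pair of methyl groups, C2 among them, and a sulfonyl group, whose oxygen O8 we will follow; the sulfonyl sulfur leads to the chlorophenyl ring.

Now `c1ccc(-c2c[c:11]([NH:13][C:10](CC3CCCC3)=[O:9])n(-c3ccccc3)n2)cc1`, molecule B. Its centre is a pyrazole ring with a phenyl ring on a ring nitrogen and another phenyl ring on a ring carbon. The pyrazole carbon C11, beside the nitrogen holding phenyl, carries the amide nitrogen N13, which also holds H13. N13 joins the carbonyl carbon C10, which holds O9, and a methylene group leads from C10 to a cyclopentane ring.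

Both energies and geometries were computed with OrbMol v2, a neural network potential. At both axes the nitrogen carries a ring carbon and a hydrogen, and the carbonyl carbon carries an oxygen. In each the step is a turn about the carbon-nitrogen bond in an N-aryl amide. The groups at the axis part ways on the carbonyl side, where C7 bears C4 with its sulfonyl group and C10 bears a methylene group. On the nitrogen side, C1 lies between the ring sulfur and a ring nitrogen, whereas C11 lies beside the nitrogen holding phenyl. These molecules differ in more than the groups next to the axis.

Take molecule A, with C7-N6 as the axis. C1 and H6 of molecule A trade places: C1 is on the side of O5 before the turn, H6 after the turn. At the transition state the dihedral angle O5-C7-N6-H6 of molecule A comes to 62°; it is about 175° before the turn and about 5° after the turn. The torsion O5-C7-N6-C1 of molecule A is about 5° before the turn, -73° at the saddle point and about -165° after the turn. At the saddle point both groups on N6 of molecule A lean toward O5, one on each face of the carbonyl plane. Before the turn C7-N6 of molecule A is 1.36 Å, at the transition state 1.44 Å, after the turn 1.37 Å. C7-O5 of molecule A moves from 1.21 Å through 1.20 Å at the transition state to 1.21 Å. The sum of the three bond angles at N6 of molecule A moves from 359° through about 345° at the saddle point to 359°. Now watch the hydrogen on N6 and the sulfonyl oxygen on the neighbouring arm. The distance H6···O8 of molecule A goes from 2.1 Å before the turn to 2.9 Å in the transition structure and to 4.4 Å after the turn. A turn about C1-N6 of molecule A comes with the motion. C7-C4 of molecule A turns as well on the way. The torsion angle N6-C7-C4-C2 of molecule A is about -60° before the turn, -18° at the saddle and about 25° after the turn.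

Now the energies. Gas-phase electronic energy is meant, counted from the starting form. The path passes over a 21.1 kcal/mol barrier for molecule A. One starting conformer of each molecule was followed. The step of molecule A ends 14.5 kcal/mol above its start. The profile also gives a barrier of 6.6 kcal/mol for the way back of molecule A. The potential was trained to match ωB97M-V with def2-TZVPD.

Molecule B next, with C10-N13 as the axis and O9 as the carbonyl oxygen. C11 and H13 of molecule B trade places: C11 is on the side of O9 before the turn, H13 after the turn. C10-N13 of molecule B goes from 1.38 Å before the turn to 1.46 Å in the transition structure and to 1.38 Å after the turn. The profile here holds a climb of 15.1 kcal/mol to the saddle point for molecule B. The end of molecule B lies at 0.7 kcal/mol against the start, which counts as level. From molecule B to molecule A the barrier goes up by 6.0 kcal/mol. Those figures belong to the thiazole amide and the pyrazole amide exactly as drawn above. One way over the top was located in each molecule, and others may exist.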